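`Br[c:1]1o[cH:3][cH:7][cH:5]1.FC(F)[CH:2]=[O:9]`

Bromine sits on C1 of the five-membered ring, next to the ring oxygen. C3, bonded to that same oxygen, carries hydrogen. C2 is the aldehyde carbon, double-bonded to O9 and bearing the difluoromethyl group. The step as drawn is `Br[c:1]1o[cH:3][cH:7][cH:5]1.FC(F)[CH:2]=[O:9]>>FC(F)[C@@H:2]1[C@H:3]2O[C@:1](Br)([CH:5]=[CH:7]2)[O:9]1`.

The step drawn here, read from left to right, is a hetero-Diels-Alder reaction of a diene with a heterodienophile.

Which bonds have to change? C3-C2 forms, and C1-O9 forms. C2-O9 drops to a single bond. C3-C7 drops to a single bond, C5-C1 drops to a single bond, and C7-C5 rises to a double bond.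

What should this exchange of bonds be worth? The forecaster reasoned that the ring must give up its stabilization and the aldehyde a strong carbon-oxygen pi bond. It reasoned that these trades would nearly cancel against the new bonds. The forecaster argued that the difluoromethyl group would make the aldehyde electron-poor and give a real energetic drive. The forecaster expected the adduct to lie below the separated molecules.

And the barrier? The forecaster reasoned that the electron-poor aldehyde would narrow the orbital gap and that forming one bond ahead of the other would keep the transition state reasonably early.

How high is the saddle point, then? For everything that comes, energies are given in electronic energy at ωB97M-V/def2-TZVP//B3LYP-D3(BJ)/def2-SVP in the gas phase and a barrier is counted from the separated molecules, unless something else is named. The calculation gives a barrier of 17.4 kcal/mol at ωB97M-V/def2-TZVP//B3LYP-D3(BJ)/def2-SVP in the gas phase, in electronic energy, above the separated molecules. On the height of this climb, the blind forecast of 25.0 kcal/mol for the barrier in electronic energy above the separated molecules at ωB97M-V/def2-TZVP//B3LYP-D3(BJ)/def2-SVP in the gas phase came out 7.6 kcal/mol too high.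

What happens to that figure as the kind of energy changes? The first correction brings a barrier of 18.9 kcal/mol at ωB97M-V/def2-TZVP//B3LYP-D3(BJ)/def2-SVP in the gas phase, in electronic energy with zero-point energy, above the separated molecules. At B3LYP-D3(BJ)/def2-SVP in the gas phase, electronic energy with zero-point energy in place of electronic energy raises the barrier, counted from the separated molecules, by 1.5 kcal/mol.

The enthalpy of activation is the heat content of the saddle point minus that of the separated molecules, with zero-point and thermal energy counted in. Here the saddle point stands at a barrier of 18.1 kcal/mol at ωB97M-V/def2-TZVP//B3LYP-D3(BJ)/def2-SVP in the gas phase, in enthalpy, above the separated molecules. At B3LYP-D3(BJ)/def2-SVP in the gas phase, enthalpy in place of electronic energy moves the barrier, counted from the separated molecules, by 0.7 kcal/mol: the two values count as about the same.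

The next kind of energy yields a barrier of 32.7 kcal/mol at ωB97M-V/def2-TZVP//B3LYP-D3(BJ)/def2-SVP in the gas phase, in free energy (harmonic, 1 atm), above the separated molecules. At B3LYP-D3(BJ)/def2-SVP in the gas phase, free energy (harmonic, 1 atm) in place of electronic energy raises the barrier, counted from the separated molecules, by 15.3 kcal/mol. The treatment of the low modes brings a barrier of 33.0 kcal/mol at ωB97M-V/def2-TZVP//B3LYP-D3(BJ)/def2-SVP in the gas phase, in free energy (low modes after Grimme, 1 atm), above the separated molecules. The standard state then gives a barrier of 30.8 kcal/mol at ωB97M-V/def2-TZVP//B3LYP-D3(BJ)/def2-SVP in the gas phase, in free energy (harmonic, 1 M), above the separated molecules and a barrier of 31.1 kcal/mol at ωB97M-V/def2-TZVP//B3LYP-D3(BJ)/def2-SVP in the gas phase, in free energy (low modes after Grimme, 1 M), above the separated molecules.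

What does the level of theory do to the same structures? With the saddle point and the minima on both sides kept as optimised at B3LYP-D3(BJ)/def2-SVP, the barrier in electronic energy above the separated molecules in the gas phase comes to 15.4 kcal/mol at B3LYP-D3(BJ)/def2-SVP, 13.9 kcal/mol at B3LYP-D3(BJ)/6-31G(d), 14.3 kcal/mol at PBE0-D3(BJ)/def2-TZVP and 17.4 kcal/mol at ωB97M-V/def2-TZVP. Taken one at a time, in electronic energy in the gas phase, the change from B3LYP-D3(BJ)/def2-SVP to B3LYP-D3(BJ)/6-31G(d)//B3LYP-D3(BJ)/def2-SVP lowers the barrier, counted from the separated molecules, by 1.5 kcal/mol. In electronic energy in the gas phase, the change from B3LYP-D3(BJ)/def2-SVP to PBE0-D3(BJ)/def2-TZVP//B3LYP-D3(BJ)/def2-SVP lowers the barrier, counted from the separated molecules, by 1.1 kcal/mol.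

Where does the step lead? The path closes with a reaction energy of -1.5 kcal/mol at ωB97M-V/def2-TZVP//B3LYP-D3(BJ)/def2-SVP in the gas phase, in electronic energy, between the minima at the two ends of the path. The geometry's own level shows a reaction energy of 4.9 kcal/mol at B3LYP-D3(BJ)/def2-SVP in the gas phase, in electronic energy, between the minima at the two ends of the path. The two sides have a reaction energy of -5.4 kcal/mol at ωB97M-V/def2-TZVP//B3LYP-D3(BJ)/def2-SVP in the gas phase, in electronic energy, between the separate, relaxed molecules of the two sides. The blind forecast of -4.0 kcal/mol for the reaction energy in electronic energy between the separate, relaxed molecules of the two sides at ωB97M-V/def2-TZVP//B3LYP-D3(BJ)/def2-SVP in the gas phase came out 1.4 kcal/mol too high, which counts as a hit.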